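The carbons of the bonds to be made and broken carry their atom labels in the reaction as drawn: `C[C:8](O)=[C:7](C)C.C[CH2:9][CH3:4]>>C[CH:9]=[CH2:4].C[CH:8](O)[CH:7](C)C`. The class of this step gathers steps that start from two molecules, drawn from a public data set and recomputed at one level, in each of which, as here, two carbon-hydrogen bonds form, two carbon-hydrogen bonds break, a carbon-carbon single bond becomes a double bond and a carbon-carbon double bond becomes a single bond. In the steps of one class the same bonds change and the same ones share an atom; the members have at most 10 non-hydrogen atoms. One molecule, `C[C:7](C)=[C:8](C)O`, is an enol: a double bond joins C8 and C7, C8 bears a hydroxyl group and a methyl group, and C7 bears two methyl groups. The other, `C[CH2:9][CH3:4]`, is propane: C9 is its central carbon, bearing H9, one further hydrogen and a methyl group, and C4 is a terminal carbon, bearing H4 and two further hydrogens. Two hydrogens pass from the propane to the enol: C9-H9 breaks and H9-C8 forms, and C4-H4 breaks and H4-C7 forms. The reacting atoms form a ring of six atoms at the saddle point. C9-C4 rises to a double bond in `[CH2:4]=[CH:9]C`, propene, where C9 now bears the methyl group and one hydrogen, and C4 bears two hydrogens. C8-C7 drops to a single bond in `C[CH:7](C)[CH:8](C)O`, a secondary alcohol, where C8 now bears the former H9 with its hydroxyl and methyl groups, and C7 bears the former H4 with its two methyl groups. In this class two molecules meet at the saddle point; its barriers here are measured from the separated molecules, at B3LYP-D3(BJ)/def2-SVP, gas phase, on that level's own geometries and harmonic frequencies. Vibrations keep half a quantum each even at absolute zero: the zero-point energy; its change on the way to the saddle point goes into the barrier. A correction of -3.8 kcal/mol leads from this step's barrier of 50.9 kcal/mol in electronic energy to 47.1 kcal/mol with zero-point energy. The class is counted over 74 steps: their median correction is -3.3 kcal/mol, and four in five of them fall between -4.0 kcal/mol and -2.7 kcal/mol; the step told here lies inside that range. For a further step of the class: its electronic barrier less 3.3 kcal/mol, margin 0.7 kcal/mol: enough in at least four of five counted steps. What the median correction gives here, 47.6 kcal/mol, misses the computed 47.1 kcal/mol by 0.5 kcal/mol: inside the margin. This step's electronic barrier is better taken from ωB97M-V/def2-TZVP, which on the same geometries gives 58.5 kcal/mol.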